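`CCC[C:4]#[N+:2][S-:5].C[C:3](C)=[N:6]C(F)(F)F`

Student: What happens to this ring closure when the propyl group on C4 is replaced by a (methoxycarbonyl)methyl group?

Tutor: Start with what stays the same. Both reactions use the partner `C[C:3](C)=[N:6]C(F)(F)F`, with two methyl groups on C3 and a trifluoromethyl group on N6. Both also use the same reacting chain of three atoms, C4, N2 and S5, with a formal positive charge on N2 and a formal negative charge on S5. Here is the propyl member as drawn: `CCC[C:4]#[N+:2][S-:5].C[C:3](C)=[N:6]C(F)(F)F>>CCC[C:4]1=[N:2][S:5][C:3](C)(C)[N:6]1C(F)(F)F`. The other member starts instead from `COC(=O)CC#[N+][S-]`.

Now read the drawing. C4-N6 forms, and S5-C3 forms. Between C3 and N6, the double bond drops to a single bond, and between C4 and N2, the triple bond drops to a double bond. Each product holds a five-membered ring.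

The one change sits directly on C4, an atom that gains a bond. In the second member, a methylene links C4 to the ester group, whose carbonyl carbon is therefore one atom removed from C4. That leaves three questions. What happens to the barrier? What happens at C4-N6, the new bond on the carbon that carries the change? And what happens at S5-C3, the new bond on the other side of the ring?

Take the barrier to begin with, and note the convention for the energies: unless something else is named, barriers are counted from the separated molecules and given in electronic energy, in the gas phase, at ωB97M-V/def2-TZVP//B3LYP-D3(BJ)/def2-SVP. In the calculation, from the propyl member to the (methoxycarbonyl)methyl member the barrier in electronic energy above the separated molecules at ωB97M-V/def2-TZVP//B3LYP-D3(BJ)/def2-SVP in the gas phase goes down by 3.2 kcal/mol, from 5.2 kcal/mol to 2.0 kcal/mol.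

Next, look inside the two transition states, where the bond orders are of Wiberg's kind, in the IAO basis and the charges are IAO charges, at B3LYP-D3(BJ)/def2-SVP. Where do they lie on the path? Here the transition state is early in both members.

Now for the bonds, beginning at the altered carbon and its new neighbour N6, and then moving across to C3. What do the forming bonds and these three atoms look like in each member? The calculation finds that the two members are about the same in the mean share of their change in bond order that the two forming bonds have made, the charge on C4, the charge on N6 and the charge on C3, all at the transition state.

That leaves S5, the remaining atom of the second new bond. Its charge sets the members side by side: the charge on S5 at the transition state of the propyl member, -0.02 e, is more positive than that at the transition state of the (methoxycarbonyl)methyl member, -0.05 e.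

How evenly do the two new bonds change within each member? For this measure, the synchronicity at the transition state of the propyl member, 0.89, is smaller than that at the transition state of the (methoxycarbonyl)methyl member, 0.97. Looking at the ester member alone, at the transition state of the (methoxycarbonyl)methyl member, S5-C3 and C4-N6 are about equally far along.

Where does each step end, once the ring is closed? Comparing the two products with their starting molecules, the reaction energy in electronic energy between the separate, relaxed molecules of the two sides at ωB97M-V/def2-TZVP//B3LYP-D3(BJ)/def2-SVP in the gas phase for the propyl member, -41.5 kcal/mol, is higher than that for the (methoxycarbonyl)methyl member, -44.7 kcal/mol.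

One more question is worth asking: how much does the effect on the barrier hang on the method? Look at the pair of barriers from the method that supplied the geometries, and compare them with the pair you have already seen. There, the barrier in electronic energy above the separated molecules at B3LYP-D3(BJ)/def2-SVP in the gas phase for the (methoxycarbonyl)methyl member, -3.6 kcal/mol, is lower than that for the propyl member, -0.8 kcal/mol.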